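The bond to make in `CC[C:9](/[CH:8]=[N:2]/c1ccccc1)=[N+:4]=[N-:3]>>CC[c:9]1[cH:8][n:2](-c2ccccc2)[n:3][n:4]1` is N2-N3, and no bond has to break. The step drawn here, read from left to right, is a ring closure of an alpha-diazoimine to a 1,2,3-triazole. The reactant `CC[C:9](/[CH:8]=[N:2]/c1ccccc1)=[N+:4]=[N-:3]` is an open chain. C9 carries an ethyl group and the diazo group, in which N4 is joined to C9 and N3 stands at the end. The drawing puts a formal plus charge on N4 and a formal minus charge on N3. A single bond joins C9 to C8, a carbon with one hydrogen. C8 is double-bonded to the imine nitrogen N2, and N2 carries a phenyl group. N2 and N3 are the two ends of the five-atom chain N2, C8, C9, N4, N3. Joining those ends gives the product `CC[c:9]1[cH:8][n:2](-c2ccccc2)[n:3][n:4]1`, an uncharged five-membered ring closed by the new N2-N3 bond. In that ring N2 bears the phenyl group, C8 its hydrogen and C9 the ethyl group. C8-C9 gains double-bond character, and N2-C8, drawn double in the open chain, is now a ring bond. Barriers from the minimum at the reactant end of the path, in electronic energy, in the gas phase, on geometries optimised at B3LYP-D3(BJ)/def2-SVP. This step's barrier is 6.9 kcal/mol at B3LYP-D3(BJ)/def2-SVP and 9.0 kcal/mol at ωB97M-V/def2-TZVP: it moves by +2.1 kcal/mol. In its class 39 steps are computed alike, median move +2.3 kcal/mol; eight of ten are found in the span from +2.0 kcal/mol to +2.3 kcal/mol: this step lies inside that span. On a next step computed alike the B3LYP-D3(BJ)/def2-SVP barrier and the class's median together estimate the barrier that ωB97M-V/def2-TZVP would give, allowance 0.3 kcal/mol: it held in eight of ten or more of these steps. With no median added, this step's two barriers, 6.9 kcal/mol and 9.0 kcal/mol, are 2.1 kcal/mol apart; with the median added the sum reads 9.2 kcal/mol and misses by 0.2 kcal/mol: within the allowance. This step is not among the 39 steps counted.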